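You asked how high the barrier of this step is, given that one saddle point can be quoted as several different numbers.

Let us begin with the drawing, before any energy: `COC[C:8]1=[C:9](C(=O)OC)[C:3](=[O:10])[C:7](=[O:4])[O:1]1>>COC[C:8]([C:9](C(=O)OC)=[C:3]=[O:10])=[O:1].[C-:7]#[O+:4]`. The ring has five atoms. Round the ring run O1, C8, C9, C3 and C7. C8 carries the methoxymethyl group, and C9 carries the ester group. C3 carries O10 as a carbonyl oxygen, and C7 carries O4 in the same way. C7 is bonded to O1 and C3, and those are its only ring neighbours.

As drawn, from left to right, this step is a loss of carbon monoxide from a furan-2,3-dione to an alpha-oxoketene.

Now read the two sides against each other. O1-C7 breaks and C7-C3 breaks, so C7 leaves with O4 as carbon monoxide. O1-C8 rises to a double bond, which makes O1 a ketone oxygen on C8. C3-C9 rises to a double bond, and C9-C8 drops to a single bond. C3 is then the central carbon of the ketene, between C9 and O10.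

What would one expect from these structures alone? The forecaster reasoned that the adjacent carbonyls at C3 and C7 destabilized the ring. It reasoned that losing carbon monoxide would relieve this. It also reasoned that the leaving carbon monoxide would stabilize itself through its own triple bond. That should ease a cleavage of two bonds. The forecaster judged the product ketene a high-energy cumulene. It expected the step to be uphill in electronic energy.

Now we can put figures on the step, and every barrier below belongs to the same saddle point. For all of them, the level is ωB97M-V/def2-TZVP//B3LYP-D3(BJ)/def2-SVP in the gas phase and the energies are given in electronic energy, unless something else is named; a barrier is counted from the reactant at its lowest located minimum.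

Starting from the bare electronic energy, the calculation finds a barrier of 25.7 kcal/mol in electronic energy above the reactant at its lowest located minimum at ωB97M-V/def2-TZVP//B3LYP-D3(BJ)/def2-SVP in the gas phase. The blind forecast of 31.0 kcal/mol for the barrier in electronic energy above the reactant at its lowest located minimum at ωB97M-V/def2-TZVP//B3LYP-D3(BJ)/def2-SVP in the gas phase was 5.3 kcal/mol too high.

Zero-point energy comes next, and with it the step has a barrier of 23.1 kcal/mol in electronic energy with zero-point energy above the reactant at its lowest located minimum at ωB97M-V/def2-TZVP//B3LYP-D3(BJ)/def2-SVP in the gas phase.

The enthalpy of activation is the difference in enthalpy between the saddle point and the reactant, which counts thermal energy and the pressure-volume term on top of the zero-point energy. For this kind of energy the step shows a barrier of 23.7 kcal/mol in enthalpy above the reactant at its lowest located minimum at ωB97M-V/def2-TZVP//B3LYP-D3(BJ)/def2-SVP in the gas phase.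

The harmonic treatment of free energy brings a barrier of 22.2 kcal/mol in free energy (harmonic, 1 atm) above the reactant at its lowest located minimum at ωB97M-V/def2-TZVP//B3LYP-D3(BJ)/def2-SVP in the gas phase. Treating the low modes after Grimme gives a barrier of 22.4 kcal/mol in free energy (low modes after Grimme, 1 atm) above the reactant at its lowest located minimum at ωB97M-V/def2-TZVP//B3LYP-D3(BJ)/def2-SVP in the gas phase. The other standard state comes with a barrier of 22.4 kcal/mol in free energy (low modes after Grimme, 1 M) above the reactant at its lowest located minimum at ωB97M-V/def2-TZVP//B3LYP-D3(BJ)/def2-SVP in the gas phase.

That leaves the question of where the step leads. The path ends with a reaction energy of 8.3 kcal/mol in electronic energy between the minima at the two ends of the path at ωB97M-V/def2-TZVP//B3LYP-D3(BJ)/def2-SVP in the gas phase. The geometry method alone yields a reaction energy of 14.3 kcal/mol in electronic energy between the minima at the two ends of the path at B3LYP-D3(BJ)/def2-SVP in the gas phase. The separated products stand at a reaction energy of 12.0 kcal/mol in electronic energy between the separate, relaxed molecules of the two sides at ωB97M-V/def2-TZVP//B3LYP-D3(BJ)/def2-SVP in the gas phase. The blind forecast of 7.0 kcal/mol for the reaction energy in electronic energy between the separate, relaxed molecules of the two sides at ωB97M-V/def2-TZVP//B3LYP-D3(BJ)/def2-SVP in the gas phase was 5.0 kcal/mol too low.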